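I begin with the drawing: `C1CC[S:6]C1.C[CH:4](C)[Br:8]>>C[CH:4](C)[S+:6]1CCCC1.[Br-:8]`. The forecaster pictured the sulfur attacking C4 from the side opposite the bromine. The step drawn here, read from left to right, is a bimolecular alkylation of a sulfide by an alkyl halide to a sulfonium salt. Partner A is `C1CC[S:6]C1`, which bears S6, and partner B is `C[CH:4](C)[Br:8]`, which bears C4 and Br8.

I read the atoms one at a time. Partner A is a five-membered ring with one sulfur. S6 holds two carbons on the left and three on the right. C4 carries two methyl groups, one hydrogen and Br8. S6-C4 forms and C4-Br8 breaks. Two neutral molecules go in. A cation and a bromide anion come out. I commit to that much from the drawing alone.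

Now the forecaster's reasoning. The forecaster reasoned that sulfur would be a soft nucleophile, well matched to a carbon bearing bromide. It thought the two methyl groups on C4 would stabilise the positive charge growing there. The forecaster expected both S6-C4 and C4-Br8 to be stretched beyond their lengths at a primary carbon. It guessed one common value for the two bonds. The forecaster reasoned that ions in a polar medium would leave the two ends of the path roughly level in energy. It concluded that the transition state would be central. The forecaster reasoned from a neutral sulfur, a secondary bromide and a helpful medium to one figure for the barrier above the complex.

Now I go to the calculation. It locates a saddle point with a single imaginary frequency of 295i cm-1. I take the forming bond now. The optimised structure has S6-C4 at 2.70 Å at the transition state. The forecast of 2.50 Å for S6-C4 is 0.20 Å shorter than the calculated value.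

Next comes the breaking bond. The path begins with C4-Br8 at 2.03 Å at the reactant end of the path and arrives at C4-Br8 at 2.69 Å at the transition state. The forecast of 2.50 Å for C4-Br8 is 0.19 Å shorter than the calculated value.

Then I check the three reacting atoms. The structure shows an angle S6-C4-Br8 of 150° at the transition state. What does the imaginary mode move? S6-C4 makes up 56% of the stretching of the two forming and breaking bonds in the imaginary mode, and C4-Br8 makes up 44% of the stretching of the two forming and breaking bonds in the imaginary mode.

I need a yardstick for the bonds: the charges are IAO charges and the bond orders are of Wiberg's kind, in the IAO basis, at B3LYP-D3(BJ)/ma-def2-SVP (with p functions on hydrogen). The saddle point carries an S6-C4 bond order of 0.27 at the transition state and a C4-Br8 bond order of 0.36. S6-C4 stands at 30% of its change in bond order, and C4-Br8 stands at 61% of its change in bond order. On average the two forming and breaking bonds stand at 45% of their change in bond order. I also note a synchronicity of 0.65 at the transition state. The blind forecast that the transition state would be central holds: the saddle point is central. C4-Br8 is further along than S6-C4 at the transition state. Along the path the bonds change in one stage.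

I turn to energies. Energies are given in electronic energy at PBE0-D3(BJ)/def2-TZVP//B3LYP-D3(BJ)/ma-def2-SVP (with p functions on hydrogen) in a conductor-like polarizable continuum model of acetonitrile, unless something else is named, and a barrier is counted from the complex of the two partners; the geometries were optimised in that medium too. Which orbitals meet across the gap? The gap from the HOMO of partner A to the LUMO of partner B at B3LYP-D3(BJ)/ma-def2-SVP (with p functions on hydrogen), 5.5 eV, is smaller than the gap from the HOMO of partner B to the LUMO of partner A at B3LYP-D3(BJ)/ma-def2-SVP (with p functions on hydrogen), 8.1 eV.

What does reaching the saddle point cost each partner? The electronic distortion energy of partner A at B3LYP-D3(BJ)/ma-def2-SVP (with p functions on hydrogen) in a conductor-like polarizable continuum model of acetonitrile, 0.1 kcal/mol, is smaller than that of partner B, 20.5 kcal/mol.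

How much does the medium do? Going from the gas phase to a conductor-like polarizable continuum model of acetonitrile at B3LYP-D3(BJ)/ma-def2-SVP (with p functions on hydrogen), both on the geometries optimised in a conductor-like polarizable continuum model of acetonitrile, in electronic energy, lowers the barrier, counted from the separated molecules, by 9.3 kcal/mol.

One question remains: how high is the barrier over the complex? Keeping the structures of the saddle point and of the minima on both sides as B3LYP-D3(BJ)/ma-def2-SVP (with p functions on hydrogen) gave them, the barrier in electronic energy above the complex of the two partners in a conductor-like polarizable continuum model of acetonitrile is 15.1 kcal/mol at B3LYP-D3(BJ)/ma-def2-SVP (with p functions on hydrogen), 21.4 kcal/mol at M06-2X/def2-TZVP, 21.3 kcal/mol at ωB97M-V/def2-TZVP, 21.8 kcal/mol at ωB97X-D/def2-TZVP and 19.1 kcal/mol at PBE0-D3(BJ)/def2-TZVP. The blind forecast of 22.0 kcal/mol for the barrier in electronic energy above the complex of the two partners at PBE0-D3(BJ)/def2-TZVP//B3LYP-D3(BJ)/ma-def2-SVP (with p functions on hydrogen) in a conductor-like polarizable continuum model of acetonitrile lies 2.9 kcal/mol over the calculated value.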